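The groups at the reacting atoms can be read directly from the structures in `C[c:8]1[n:7][n:10][cH:1][n:11][n:2]1.CCC[CH:9]=[CH2:6]>>CCC[C@@H:9]1[C@@H:1]2[N:10]=[N:7][C@@:8](C)([N:2]=[N:11]2)[CH2:6]1`. As drawn, from left to right, this step is a Diels-Alder reaction of an azine with an alkene. The azine is a six-membered ring of four nitrogens and two carbons, and its two carbons, C1 and C8, stand opposite each other. C8 bears a methyl group and C1 bears a hydrogen, while the four nitrogens carry no substituent. Each ring carbon has two nitrogen neighbours: N7 and N2 flank C8, and N10 and N11 flank C1. The nitrogens occur as two adjacent pairs, N7 bonded to N10 and N2 bonded to N11. The alkene is a five-carbon chain with its double bond at the chain end. C6 is the methylene end, with two hydrogens, and C9 bears one hydrogen and the propyl chain.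

Two new carbon-carbon bonds join the molecules. C8-C6 forms at the methylene end and C1-C9 forms at the carbon with the propyl chain, so the methyl-bearing ring carbon pairs with the unsubstituted alkene carbon, and the hydrogen-bearing ring carbon pairs with the substituted one. In the same step C6-C9 drops to a single bond. Within the ring, C8-N2, C8-N7, N11-C1 and N10-C1 each drops to a single bond, whereas N2-N11 and N7-N10 each rises to a double bond. The product is a bicycle with C1 and C8 as bridgeheads, linked by three bridges of two atoms each: N10 and N7, N11 and N2, and C9 and C6. C1 keeps its hydrogen, C8 keeps its methyl group, and C9 keeps its propyl chain. All four nitrogens remain in the product.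

Counted from the separated molecules; in this class two molecules meet at the saddle point; all at B3LYP-D3(BJ)/def2-SVP in the gas phase, the geometries and harmonic frequencies too. Zero-point energy is what a molecule's vibrations keep at absolute zero; a barrier takes in its change from starting point to saddle point. 8.8 kcal/mol in electronic energy, 10.9 kcal/mol with zero-point energy: a correction of +2.1 kcal/mol. Over 223 counted reactions of the class: a median of +1.8 kcal/mol, +1.5 kcal/mol to +2.1 kcal/mol for four in five. A margin of 0.3 kcal/mol around the electronic barrier plus 1.8 kcal/mol took in at least four in five of these reactions: keep it for a further reaction. Here: 8.8 kcal/mol plus 1.8 kcal/mol makes 10.6 kcal/mol, against 10.9 kcal/mol computed: 0.3 kcal/mol apart, inside the margin.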